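Which bonds change in the step `COC(=O)Cc1cc[c:3]([N:5]=[N+:4]=[N-:2])[n:7]c1>>COC(=O)Cc1cc[c:3]2[n:5][n:4][n:2][n:7]2c1`, and how high is its barrier?

One bond has to be made, N7-N2, and no bond has to be broken as drawn. Two further bonds change their order in the calculation, C3-N5 and N4-N2. C3-N5 is a single bond in the reactant and gains double-bond character in the product, where C3 and N5 are both members of the new ring. N4-N2 is the link between the central and the end nitrogen of the azide, and the two atoms stay bonded to each other in the product.

Now the atoms. C3 is the carbon of the six-membered ring that carries the azide, and N7 is the ring nitrogen bonded directly to C3. N5 is the azide nitrogen on C3, N4 the central one and N2 the end one, and the drawing gives N4 a positive and N2 a negative formal charge. In the reactant N7 has only its two ring neighbours, and N2 has only N4. Counting from N7 through C3, N5 and N4 to N2 gives five atoms, so joining the two ends closes a five-membered ring. The product has four nitrogens and one carbon in that ring, fused to the six-membered ring of the reactant, and its drawing carries no formal charges. The six-membered ring keeps all its atoms, and C3 and N7 belong to both rings in the product. N7 ends up with three neighbours: C3, N2 and a ring carbon. Reactant and product are isomers, and no nitrogen leaves the molecule. The methyl ester side chain stands by its methylene group on the ring carbon opposite C3, and none of its bonds changes. What remains is the height of the saddle point between these two structures.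

Each number in a solvent rests on single points at the gas-phase geometries, in electronic energy at B3LYP-D3(BJ)/def2-SVP, and is set against the gas phase; the barrier is counted from the minimum at the reactant end of the path; up to 0.5 kcal/mol counts as about the same. The calculation gives this ring closure a barrier of 20.5 kcal/mol in the gas phase. In the conductor-like model acetonitrile lowers the barrier by 1.7 kcal/mol and toluene lowers it by 0.8 kcal/mol. In SMD acetonitrile lowers the barrier by 2.5 kcal/mol and toluene lowers it by 1.5 kcal/mol. For acetonitrile SMD leaves the barrier 0.8 kcal/mol below the conductor-like model's, the larger of the two gaps between the models. The charges are IAO charges. The labelled atoms are C3 and N7 of the ring that bears the azide and N5, N4 and N2 of the azide, and the bonds that change at them are N7-N2, which forms, C3-N5, which gains double-bond character, and N4-N2. The labelled atoms bear 0.37 e less charge, whatever its sign, at the transition state than at the reactant end of the path. Of every 100 steps computed alike whose labelled atoms bear over 0.10 e less charge, signs aside, at the transition state, acetonitrile in the conductor-like model lowers the barrier in 31, leaves it about the same in 37 and raises it in 32: this step is one of the 31 with the lower barrier; in SMD acetonitrile lowers this step's barrier.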